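In `C[N:1]1[C:7](=O)[CH2:9][C@H:6]1C1CCC1>>C[N:1]=[C:7]=O.C1CC([CH:6]=[CH2:9])C1`, the bonds C9-C7 and C6-N1 break, and C9-C6 and N1-C7 each rise to a double bond. The step drawn here, read from left to right, is a [2+2] cycloreversion of a beta-lactam to an alkene and an isocyanate. The reactant `C[N:1]1[C:7](=O)[CH2:9][C@H:6]1C1CCC1` is a four-membered ring of N1, C7, C9 and C6, joined in that sequence. N1 bears a methyl group and is bonded to C7, the carbonyl carbon of the amide. C9 is a methylene carbon lying between C7 and C6. C6 is a stereocentre with one hydrogen and a cyclobutyl group, and it is bonded to N1. The two bonds that break share no atom. The ring opens into two molecules. One is `C[N:1]=[C:7]=O`, with C7 now doubly bonded to both N1 and its oxygen. The other is `[CH2:9]=[CH:6]C1CCC1`, whose new double bond joins C6, now bearing one hydrogen and the cyclobutyl group, to C9, now a methylene end. In this class one molecule passes through the saddle point; level, geometries and harmonic frequencies: B3LYP-D3(BJ)/def2-SVP, gas phase; both barriers count from the reactant at its lowest located minimum. A barrier with zero-point energy is the electronic barrier plus the change in the energy that vibrations retain at absolute zero. A barrier of 51.0 kcal/mol with zero-point energy stands beside this step's electronic barrier of 53.6 kcal/mol: the correction is -2.6 kcal/mol. The median of the corrections over 46 counted steps of this class is -3.3 kcal/mol; between -3.5 kcal/mol and -2.5 kcal/mol lie four of five; the step told here lies inside that range. For a further step of the class: its electronic barrier less 3.3 kcal/mol, margin 0.8 kcal/mol: enough in at least four of five counted steps. Tried on this step: 53.6 kcal/mol with 3.3 kcal/mol taken off comes to 50.3 kcal/mol; the calculation gives 51.0 kcal/mol: 0.7 kcal/mol off, inside the margin.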